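The drawing comes first: `O=[S@:4](c1ccc(Cl)cc1)[O:8][CH2:2][CH:9]=[CH2:3]>>O=[S@@:4](c1ccc(Cl)cc1)([CH2:3][CH:9]=[CH2:2])=[O:8]`. S4 carries a chlorophenyl ring and a doubly bonded oxygen, and its third neighbour is O8, which links it to the methylene carbon C2. C2 stands next to C9, and C9 is doubly bonded to the terminal carbon C3. The step drawn here, read from left to right, is a [2,3] rearrangement of an allyl sulfinate to an allyl sulfone.

Comparing the two sides, C3-S4 forms and C2-O8 breaks. C9-C2 rises to a double bond, C3-C9 drops to a single bond, and O8-S4 gains double-bond character. What has to be known? Does one of the two drawn events run ahead of the other, does the path break into separate stages, and what does the climb cost?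

Geometry is the place to begin. The calculation locates a transition state with a single imaginary frequency of 332i cm-1, and in it S4, O8, C2, C9 and C3 form a ring of five atoms. For the breaking bond, the optimised structures show a C2-O8 distance of 1.43 Å at the reactant end of the path and then a C2-O8 distance of 2.05 Å at the transition state. For the forming bond, the pair is a C3-S4 distance of 2.52 Å and a C3-S4 distance of 1.84 Å at the product end of the path.

Distances leave a question open: how far has each bond come in its bonding? For that count, charges are IAO charges and bond orders are Wiberg bond orders in the IAO basis, at B3LYP-D3(BJ)/def2-SVP. C3-S4 has covered 31% of the way to its product bond order at the transition state, and C2-O8 has covered 61% of the way to its product bond order. Along the path C3-S4 lags behind C2-O8. Which bond carries the motion across the barrier top? Of the stretching of the two forming and breaking bonds in the imaginary mode, C2-O8 makes up 84%.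

Does the path break up, then? Along the path the bonds change in one stage. And where between reactant and product does the transition state lie? On average the two forming and breaking bonds stand at 46% of their change in bond order at the transition state, and the transition state is central.

Does charge move as C2-O8 opens? Oxygen O8 shows a charge of -0.57 e on O8 at the reactant end of the path and then a charge of -0.74 e on O8 at the transition state. At sulfur, the same comparison gives a charge of 1.24 e on S4 at the reactant end of the path and then a charge of 1.45 e on S4 at the transition state.

Now the cost, and its terms: the setting, unless another is named: free energy (harmonic, 1 atm), M06-2X/def2-TZVP//B3LYP-D3(BJ)/def2-SVP, the gas phase; a barrier is measured from the reactant at its lowest located minimum. For this step the calculation arrives at a barrier above the reactant at its lowest located minimum, in free energy (harmonic, 1 atm) at M06-2X/def2-TZVP//B3LYP-D3(BJ)/def2-SVP in the gas phase that comes to 37.8 kcal/mol. And where does the step end? The closing figure is a reaction energy of -8.7 kcal/mol between the reactant and the product, each at its lowest located minimum, in free energy (harmonic, 1 atm) at M06-2X/def2-TZVP//B3LYP-D3(BJ)/def2-SVP in the gas phase.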